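What happens to the barrier of a ring closure when you take the acetyl group off a carbon that is about to gain a bond and put a methyl group in its place?

Start with the acetyl member as drawn: `CC(=O)[CH:2]=[N+:1]=[N-:3].CCOC(=O)C[C:6]#[CH:7]>>CCOC(=O)C[C:6]1=[CH:7][N:3]=[N:1][C@H:2]1C(C)=O`. You have the diazo compound `CC(=O)[CH:2]=[N+:1]=[N-:3]` and the alkyne `[CH:7]#[C:6]CC(=O)OCC`. Which bonds must form? Read the labels and you find two: C2-C6 and N3-C7. The product ring has five atoms, C2, N1, N3, C7 and C6. Along the way C2-N1 drops to a single bond, and C6-C7, a triple bond in the partner, ends as a double bond.

Now make the one change. The methyl member starts from `C[CH:2]=[N+:1]=[N-:3]`, and the alkyne partner stays as it is. The varied group sits directly on C2, an atom that gains a bond.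

What do you want to know? How high is the barrier in each member? How far has each new bond come at the transition state? Where does each step end?

Energies come next. Unless the sentence names something else, read every energy as electronic energy at ωB97M-V/def2-TZVP on geometries from B3LYP-D3(BJ)/def2-SVP in the gas phase and every barrier as measured from the separated molecules. So what does the change do to the barrier? From the acetyl member to the methyl member the barrier in electronic energy above the separated molecules at ωB97M-V/def2-TZVP//B3LYP-D3(BJ)/def2-SVP in the gas phase goes down by 1.3 kcal/mol, from 16.0 kcal/mol to 14.7 kcal/mol.

Now go to the transition states. You ask about C2-C6 to begin with, the bond on the carbon that carries the varied group, and then about N3-C7. As for the yardstick, bond orders are Wiberg bond orders in the IAO basis, at B3LYP-D3(BJ)/def2-SVP. Set the two members side by side: the two members are about the same in the mean share of their change in bond order that the two forming bonds have made, the share of its change in bond order that C2-C6 has made and the share of its change in bond order that N3-C7 has made, all at the transition state.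

Are the two new bonds level with each other in the acetyl member? C2-C6 and N3-C7 are about equally far along at the transition state of the acetyl member. And how evenly do the bonds change in each member? The synchronicity at the transition state of the acetyl member, 0.98, is larger than that at the transition state of the methyl member, 0.89. Where on the path does the saddle point stand? The transition state is early in both members.

Where does each step end, once the ring is closed? The reaction energy in electronic energy between the separate, relaxed molecules of the two sides at ωB97M-V/def2-TZVP//B3LYP-D3(BJ)/def2-SVP in the gas phase for the methyl member, -61.0 kcal/mol, is lower than that for the acetyl member, -53.2 kcal/mol.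

And the barriers at the level of the geometries themselves? The barrier in electronic energy above the separated molecules at B3LYP-D3(BJ)/def2-SVP in the gas phase for the acetyl member, 10.9 kcal/mol, and that for the methyl member, 10.9 kcal/mol, are about the same.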